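How do these two hydrogens get from the alcohol to the carbonyl group, and how high is the climb?

Start with the drawing: `FC(F)[CH2:7][OH:4].FC(F)(F)[C:9](C1OCCO1)=[O:3]>>FC(F)[CH:7]=[O:4].FC(F)(F)[C@@H:9](C1OCCO1)[OH:3]`. C7 bears O4, which carries H4, and C7 also bears H7 and a difluoromethyl group. C9 is the carbonyl carbon, double-bonded to O3, and it bears a trifluoromethyl group and a five-membered ring with two ring oxygens. Reading across the arrow, H7-C9 and H4-O3 form while H7-C7 and O4-H4 break. C7-O4 rises to a double bond and C9-O3 drops to a single bond.

The step drawn here, read from left to right, is an uncatalysed transfer of two hydrogens from an alcohol to a carbonyl group.

What might one look for from the structures alone? The forecaster reasoned that one transition state would have to carry the whole exchange, with no metal or base to help. It expected the trifluoromethyl group to make hydride delivery to C9 much easier. The difluoromethyl group should make H7-C7 a poorer source of hydride. The forecaster argued that capture of H7 at C9 would be the favourable event, and that H4 would move off O4 once negative charge had built up on O3. That should give a path in two recognisable stages, with H7-C9 changing before O4-H4. The forecaster thought that reducing this carbonyl group should be easier than oxidising the fluorinated alcohol, so the transition state should sit near the middle of the path. The forecaster judged the barrier by weighing the help at C9 against the poorer source at C7 and the missing catalyst.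

Two conventions come next: unless something else is named, barriers are counted from the complex of the two partners and given in electronic energy, in the gas phase, at B3LYP-D3(BJ)/def2-SVP. By bond order is meant the Wiberg bond order in the IAO basis, by charge the IAO charge.

Take H7 and H4, the two atoms in transit: the point at 3% of the stretch of the path in which the bonds change has an electronic energy at B3LYP-D3(BJ)/def2-SVP in the gas phase of 8.5 kcal/mol above the complex of the two partners, with 1.94 Å for H7-C9 (bond order 0.05), 1.75 Å for H4-O3 (0.08), 1.10 Å for H7-C7 (0.88), 0.97 Å for O4-H4 (0.79).

Do the bonds change together or one after the other? Along the path H7-C9 and H4-O3 change together. The sequence next: the blind forecast that H7-C9 would change before O4-H4 along the path stays open: the calculation does not settle it. The forecast that the path would run in two stages does not hold: the path runs in one stage.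

Where does the transition state lie? 54% of the stretch of the path in which the bonds change lies before the transition state. For the place of the saddle point, the blind forecast that the transition state would be central holds: at the transition state the four forming and breaking bonds stand, on average, at 51% of their change in bond order; under 40% counts as early and over 60% as late, so it is central; the per cent of the stretch measures something else, the place on the way. Around H7 and H4, the calculation has the point at 54% of the stretch of the path in which the bonds change has an electronic energy at B3LYP-D3(BJ)/def2-SVP in the gas phase of 26.7 kcal/mol above the complex of the two partners, with 1.33 Å for H7-C9 (bond order 0.47), 1.21 Å for H4-O3 (0.42), 1.35 Å for H7-C7 (0.45), 1.17 Å for O4-H4 (0.45).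

The path goes on beyond the point at 54% of that stretch: the energy there is still 28.0 kcal/mol above the minimum at the product end of the path. The calculation gives a reaction energy of -1.3 kcal/mol in electronic energy between the minima at the two ends of the path at B3LYP-D3(BJ)/def2-SVP in the gas phase.

How high is the climb? It comes out as a 33.4 kcal/mol barrier in electronic energy above the complex of the two partners at ωB97M-V/def2-TZVP//B3LYP-D3(BJ)/def2-SVP in the gas phase. Beside it stands a 26.7 kcal/mol barrier in electronic energy above the complex of the two partners at B3LYP-D3(BJ)/def2-SVP in the gas phase. The blind forecast of 32.0 kcal/mol for the barrier in electronic energy above the complex of the two partners at B3LYP-D3(BJ)/def2-SVP in the gas phase turned out 5.3 kcal/mol too high.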